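`F[C:5]1=[CH:3][C@H:4]2O[C@@H:1]1[CH:6]=[CH:8]2>>F[C:5]#[CH:3].o1[cH:4][cH:8][cH:6][cH:1]1`

`COC(=O)C[C:5]1=[CH:3][C@@H:4]2O[C@H:1]1[CH:6]=[CH:8]2>>COC(=O)C[C:5]#[CH:3].o1[cH:4][cH:8][cH:6][cH:1]1`

One class holds both reactions shown: taken from left to right as drawn, either one is a retro-Diels-Alder loss of an alkyne from a 7-oxanorbornadiene to a furan.

The fluoro member carries a fluorine atom on C5; the (methoxycarbonyl)methyl member carries there a methylene carbon bearing a methyl ester group, and this is the one change between the two structures. On the left-hand side of each reaction stands a single bicyclic molecule, whose bridgeheads C1 and C4 are joined through the ring oxygen, through the double-bonded pair C5 and C3, and through the double-bonded pair C6 and C8. On the right-hand side stand two molecules: furan, a five-membered ring of C1, C6, C8, C4 and the oxygen, and a terminal alkyne built on C5 and C3. In both reactions C4-C3 and C1-C5 break. C5-C3, a double bond on the left-hand side, is a triple bond on the right-hand side. C4-C8 and C6-C1 rise to double bonds, and C8-C6 drops to a single bond. On either side the group is bonded directly to C5, itself an atom whose bonds change: a ring carbon on the left-hand side, an end of the triple bond on the right-hand side. In the (methoxycarbonyl)methyl member the methylene carbon is the atom next to C5, and the ester group lies beyond it.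

Lower means more negative or less positive, and a lower member is named only where the two differ by more than 1.0 kcal/mol; for both members the reaction energy is taken between the separate, relaxed molecules of the two sides, right-hand side less left-hand side; the four reaction energies are computed at B3LYP-D3(BJ)/def2-SVP for the gas phase; structures are not part of the comparison: reactants and products are those of B3LYP-D3(BJ)/def2-SVP, and so are the harmonic frequencies; in the free energies the temperature is 298.15 K and each molecule is an ideal gas at 1 atm; both reactions split one molecule into two; the entropy gained with the new free motion enters only the free energy, with a minus sign. The reaction energies in electronic energy are 23.4 kcal/mol (the fluoro member) and 14.5 kcal/mol (the (methoxycarbonyl)methyl member); the two differ by 8.9 kcal/mol, with the (methoxycarbonyl)methyl member the lower. The fluoro member's reaction energy in free energy amounts to 8.7 kcal/mol, the (methoxycarbonyl)methyl member's to -2.3 kcal/mol: a difference of 11.0 kcal/mol, and the (methoxycarbonyl)methyl member lies lower. Subtracting the fluoro member's reaction energy from the (methoxycarbonyl)methyl member's gives the energy of a formal exchange: the (methoxycarbonyl)methyl member's reaction forwards, the fluoro member's backwards. On going from electronic energy to free energy the reaction energy of the fluoro member shifts by -14.7 kcal/mol, the one of the (methoxycarbonyl)methyl member by -16.8 kcal/mol; that takes the difference from -8.9 kcal/mol to -11.0 kcal/mol: a change of 2.1 kcal/mol. For this class the count runs over 202 pairs, which draw on 157 reactions: a reaction energy shifts by 15.3 kcal/mol in the median, a difference by 0.3 kcal/mol (sizes only); eight in ten differences change by 1.3 kcal/mol at most; for the 108 pairs that can be ranked in electronic energy, the ranking in free energy is the same in 94, reversed in none and too close to call in 14; that count includes this pair. On a further pair from this class, carry the difference in electronic energy over unchanged; eight times out of ten the difference in free energy lies within 1.3 kcal/mol of that; in 94 of the 108 ranked pairs the lower member stays the same; one reaction energy alone shifts by 15.3 kcal/mol in the median, at least double the 0.3 kcal/mol of a difference; agreement between the two settings is counted; the accuracy of the harmonic treatment is a separate matter. In this pair the difference changes by 2.1 kcal/mol, outside the rule's 1.3 kcal/mol; the (methoxycarbonyl)methyl member stays the lower member, in electronic energy and in free energy.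

How often such an estimate holds was counted on some computed cases of the class; for further cases it may hold less often.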